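`FC(F)[C:4]#[N+:8][S-:5].COC(=O)[C:7](SC)=[CH2:2]>>COC(=O)[C@:7]1(SC)[S:5][N:8]=[C:4](C(F)F)[CH2:2]1`

`N#CC[C:4]#[N+:8][S-:5].COC(=O)[C:7](SC)=[CH2:2]>>COC(=O)[C@:7]1(SC)[S:5][N:8]=[C:4](CC#N)[CH2:2]1`

The two reactions shown share their class: either one, taken from left to right as drawn, is a 1,3-dipolar cycloaddition of a nitrile sulfide to an alkene.

In the difluoromethyl member and the cyanomethyl member alike, the alkene on the left-hand side is the same molecule: its methylene end C2 is doubly bonded to C7, and C7 bears a methylsulfanyl group and a methyl ester group. The other molecule on that side is, in each case, a nitrile sulfide with the chain C4, N8, S5, in which C4 is triply bonded to N8, N8 carries a formal positive charge and S5 a formal negative charge. The right-hand side is one molecule, a five-membered ring of C7, S5, N8, C4 and C2 with no formal charges. Two bonds are new there: C4-C2 forms between the nitrile carbon and the methylene end, and S5-C7 forms between the sulfur and the substituted alkene carbon. No bond is gone outright. C2-C7 drops to a single bond, and C4-N8, triple on the left-hand side, is a double bond on the right-hand side. The one group that is changed stands on C4: a difluoromethyl group in the difluoromethyl member, a cyanomethyl group in the cyanomethyl member. On each side it sits directly on an atom whose bonds change; on the right-hand side that atom is the ring carbon between N8 and C2.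

Gas phase and electronic energy are common to the four reaction energies; the structures of reactants and products were optimised once, at B3LYP-D3(BJ)/def2-SVP, and both levels use them; two reaction energies within 1.0 kcal/mol of each other are too close to call; otherwise the more negative one is named as the lower; right-hand side less left-hand side, taken between the separate, relaxed molecules of the two sides: that is either member's reaction energy.

At M06-2X/def2-TZVP the reaction energy of the difluoromethyl member is -54.5 kcal/mol and that of the cyanomethyl member -51.8 kcal/mol, so that the difluoromethyl member lies 2.7 kcal/mol lower.

At ωB97M-V/def2-TZVP, -60.8 kcal/mol is computed as the reaction energy of the difluoromethyl member, -58.5 kcal/mol as that of the cyanomethyl member; the difluoromethyl member's reaction energy is the lower of the two, by 2.3 kcal/mol.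

The difference, the cyanomethyl member's reaction energy less the difluoromethyl member's, is what a formal exchange would cost or give: the cyanomethyl member's reaction forwards together with the difluoromethyl member's backwards.

On going from M06-2X/def2-TZVP to ωB97M-V/def2-TZVP the reaction energy of the difluoromethyl member shifts by -6.3 kcal/mol, the one of the cyanomethyl member by -6.7 kcal/mol; the difference between the two changes by 0.4 kcal/mol, from +2.7 kcal/mol to +2.3 kcal/mol.

For this class the count runs over 1,131 pairs, which draw on 621 reactions: a reaction energy shifts by 6.0 kcal/mol in the median, a difference by 0.4 kcal/mol (sizes only); eight in ten differences change by 0.8 kcal/mol at most; for the 890 pairs that can be ranked at M06-2X/def2-TZVP, the ranking at ωB97M-V/def2-TZVP is the same in 823, reversed in none and too close to call in 67; this pair is part of that count.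

For a pair of the class that was not counted, carry the difference at M06-2X/def2-TZVP over unchanged; eight times out of ten the difference at ωB97M-V/def2-TZVP lies within 0.8 kcal/mol of that; of the 890 ranked pairs the ranking survives in 823; the 0.4 kcal/mol of a difference compares with 6.0 kcal/mol for a reaction energy on its own: at least double; whether either level is right in itself, these counts do not say.

This pair: a change of 0.4 kcal/mol in the difference, within the 0.8 kcal/mol that covers eight pairs in ten; at M06-2X/def2-TZVP as at ωB97M-V/def2-TZVP, the lower reaction energy belongs to the difluoromethyl member.

How often such an estimate holds was counted on some computed cases of the class; for further cases it may hold less often.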